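The forecaster could see the structures, the bonds that change, the level and the medium; it could see no number of the calculation. The step it looked at is this: `Brc1ccc(-c2ccc[n:3][c:4]2[N:2]=[N+:9]=[N-:1])cc1>>Brc1ccc(-c2ccc[n:3]3[n:1][n:9][n:2][c:4]23)cc1`. As drawn, from left to right, this step is an azide-tetrazole ring closure.

What do the structures show? On the left stands a six-membered ring that holds the nitrogen N3, with an azide group on C4, the carbon next to N3. The ring carbon on the other side of C4 bears a bromophenyl group. On the right a new five-membered ring is fused to the six-membered one. Its new bond is N3-N1, which forms between the ring nitrogen and the end of the azide chain. No bond is drawn as broken.

What should the step cost? The forecaster reasoned that the azide would have to bend away from its near-linear shape. It expected this bending to be the main cost of the step. The bromophenyl group was thought to withdraw a little electron density from the ring. The forecaster inferred that N3 would be somewhat less nucleophilic, which should raise the barrier slightly. The forecaster concluded with one figure for the barrier.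

What should the transition state look like? The forecaster pictured N3-N1 as still long compared with the final ring bond, and it guessed one figure for that length. It expected the azide to be partly bent at that point. The transition state should sit roughly midway between reactant and product, neither clearly early nor clearly late.

How high is the climb? For the energies, unless something else is named, an energy here is an electronic energy at PBE0-D3(BJ)/def2-TZVP on geometries from B3LYP-D3(BJ)/def2-SVP in the gas phase, and a barrier is counted from the minimum at the reactant end of the path. The calculation gives a reaction energy of -6.5 kcal/mol in electronic energy between the minima at the two ends of the path at PBE0-D3(BJ)/def2-TZVP//B3LYP-D3(BJ)/def2-SVP in the gas phase. The climb comes out as a 19.3 kcal/mol barrier in electronic energy above the minimum at the reactant end of the path at PBE0-D3(BJ)/def2-TZVP//B3LYP-D3(BJ)/def2-SVP in the gas phase. The blind forecast of 22.0 kcal/mol for the barrier in electronic energy above the minimum at the reactant end of the path at PBE0-D3(BJ)/def2-TZVP//B3LYP-D3(BJ)/def2-SVP in the gas phase lies 2.7 kcal/mol over the calculated value.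

How long is the new bond on the way? The product has N3-N1 measuring 1.35 Å at the product end of the path. The optimised structure of the saddle point has N3-N1 measuring 2.02 Å at the transition state. The forecast of 1.98 Å for N3-N1 is 0.04 Å shorter than the calculated value and counts as a hit.

How far have the bonds come at that point? The charges are IAO charges and the bond orders are of Wiberg's kind, in the IAO basis, at B3LYP-D3(BJ)/def2-SVP. Along the path the bonds change in one stage. The ring nitrogen starts with -0.31 e on N3 at the reactant end of the path and arrives at -0.19 e on N3 at the transition state. The end of the azide chain starts with -0.13 e on N1 at the reactant end of the path and arrives at -0.07 e on N1 at the transition state. The computed structure has N3-N1 with a bond order of 0.42, C4-N2 with a bond order of 1.16 and N9-N1 with a bond order of 2.11. N3-N1 has made 34% of its change in bond order. The blind forecast that the transition state would be central does not hold: the transition state is early.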